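B: Of the three bonds this anion has to remake, which one gives way first?

A: Start from the step as drawn: `CC(=O)OC[C:6]1([C:4](=[O:1])[N-:3][Cl:9])CC1>>CC(=O)OC[C:6]1([N:3]=[C:4]=[O:1])CC1.[Cl-:9]`.

B: What kind of step is that?

A: As drawn, from left to right, this step is a Hofmann rearrangement of an N-haloamide anion to an isocyanate and a halide ion.

B: Read the structures for me. What sits around the reacting atoms?

A: The formal negative charge stands on N3, and N3 also bears Cl9. C4 links N3 to C6 and carries O1. The skeleton holds a three-membered ring. C6 is a member of that ring, and it also bears a methylene that carries the ester group. As drawn, C6-N3 forms, while C6-C4 and N3-Cl9 break. C4-N3 rises to a double bond.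

B: So C6 has to move from C4 over to N3 as Cl9 departs. How does the transition state look?

A: The optimised structure has 2.01 Å for C6-N3 and 1.66 Å for C6-C4 and 2.44 Å for N3-Cl9 at the transition state. The reactant has N3-Cl9 measuring 1.82 Å at the reactant end of the path and C6-C4 measuring 1.53 Å.

B: How far has each bond come there?

A: Note that by bond order is meant the Wiberg bond order in the IAO basis, by charge the IAO charge, at B3LYP-D3(BJ)/ma-def2-SVP (with p functions on hydrogen). Then N3-Cl9 stands at 66% of its change in bond order at the transition state. For the carbon shift, C6-C4 stands at 31% of its change in bond order, and C6-N3 stands at 28% of its change in bond order.

B: That brings back my question. What is the sequence?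

A: Along the path N3-Cl9 changes before C6-C4, and along the path C6-N3 lags behind N3-Cl9. Of the other two, along the path C6-C4 and C6-N3 change together.

B: Is there an intermediate stop along the way?

A: Along the path the bonds change in one stage. This is a central transition state, and the three forming and breaking bonds have made 42% of their change in bond order on average at the transition state.

B: Which way does the charge run on Cl9?

A: Next to a charge of -0.14 e on Cl9 at the reactant end of the path stands a charge of -0.73 e on Cl9 at the transition state.

B: And what has C4 got at that point, with its two neighbours N3 and O1?

A: The saddle point has C4-N3 with a bond order of 1.68 and C4-O1 with a bond order of 1.58.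

B: Now the energy. How high is the pass?

A: First the terms: here the level is ωB97M-V/def2-TZVP//B3LYP-D3(BJ)/ma-def2-SVP (with p functions on hydrogen) in a conductor-like polarizable continuum model of water, energies are told in free energy (low modes after Grimme, 1 atm) and a barrier is measured from the minimum at the reactant end of the path, save where something else is named; the geometries were optimised in that medium too. For this step the calculation gives a barrier of 18.9 kcal/mol in free energy (low modes after Grimme, 1 atm) above the minimum at the reactant end of the path at ωB97M-V/def2-TZVP//B3LYP-D3(BJ)/ma-def2-SVP (with p functions on hydrogen) in a conductor-like polarizable continuum model of water.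

B: Where does the step end?

A: The isocyanate and the chloride ion come out with a -41.7 kcal/mol reaction energy in free energy (low modes after Grimme, 1 atm) between the minima at the two ends of the path at ωB97M-V/def2-TZVP//B3LYP-D3(BJ)/ma-def2-SVP (with p functions on hydrogen) in a conductor-like polarizable continuum model of water.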